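`CC[C:1](C)=[N+:3]=[N-:8].CO[CH:4]=[CH2:6]`

Let us take this one slowly, and you begin with the bonds. C1-C6 forms and N8-C4 forms; these are the two new bonds. Alongside them, C1-N3 drops to a single bond and C6-C4 drops to a single bond. Nothing breaks outright.

Now look at who brings what. The one partner is `CC[C:1](C)=[N+:3]=[N-:8]`: C1 carries an ethyl and a methyl group and is doubly bonded to N3, which bears the formal positive charge, and N3 is doubly bonded to the terminal N8, which bears the formal negative charge. The other partner is `CO[CH:4]=[CH2:6]`: C4 carries the methoxy group, and C6 is the methylene end. What comes out? A ring, `CC[C@@:1]1(C)[N:3]=[N:8][C@@H:4](OC)[CH2:6]1`. Count its members in the drawing: C1, N3, N8, C4, C6, so five atoms, with the double bond now drawn between the two nitrogens. C1 has joined the methylene carbon, and N8 has joined the carbon with the methoxy group.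

That leaves you with questions that the drawing does not settle. How high is the climb? Where on the path does the transition state lie? Do the bond changes come in one go or in separate stages?

Two conventions are needed. For the energies, what follows is electronic energy at B3LYP-D3(BJ)/def2-SVP in the gas phase wherever nothing else is named, with each barrier counted from the complex of the two partners. For the bonds, by bond order is meant the Wiberg bond order in the IAO basis.

Start at the reactant end and keep your eye on the two gaps between the partners, the one from C1 to C6 and the one from N8 to C4. 4% into the stretch of the path in which the bonds change, the electronic energy at B3LYP-D3(BJ)/def2-SVP in the gas phase stands at 7.4 kcal/mol above the complex of the two partners; C1-C6 is 2.59 Å long (bond order 0.07), N8-C4 is 2.65 Å long (0.06).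

Where is the top of the path? In the calculation, the transition state lies at 34% of the stretch of the path in which the bonds change. How is that position to be called? Here judged by how far the bond changes have come, the transition state is early. And its height? The saddle point stands for a 15.1 kcal/mol barrier in electronic energy above the complex of the two partners at B3LYP-D3(BJ)/def2-SVP in the gas phase. A second energy on the same geometry yields a 17.0 kcal/mol barrier in electronic energy above the complex of the two partners at ωB97M-V/def2-TZVP//B3LYP-D3(BJ)/def2-SVP in the gas phase.

Next, the stages. You have four bonds that change, and the computed path tells you how they are spread: along the path the bonds change in one stage. For each new bond you can also mark a midpoint of its own. As computed, C1-C6 reaches half of its change at 43% of the stretch of the path in which the bonds change. For the other one, N8-C4 reaches half of its change at 52% of that stretch.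

Finally, go to the product end and look at the same two contacts again, now as ring bonds, and at the energy. 98% into the stretch of the path in which the bonds change, the electronic energy at B3LYP-D3(BJ)/def2-SVP in the gas phase stands at 23.9 kcal/mol below the complex of the two partners; C1-C6 is 1.57 Å long (bond order 0.96), N8-C4 is 1.68 Å long (0.84).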